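The forecaster saw only the drawn structures, the list of bonds that change, and the question asked. It saw no energy, no length and no bond order from the calculation. Here is what the drawings offer. The whole step reads `Cl/[CH:8]=[CH:6]\[CH:7]=[CH2:3].O=C1C=C(F)C(=O)[CH:2]=[CH:1]1>>O=C1C=C(F)C(=O)[C@@H:2]2[C@H:8](Cl)[CH:6]=[CH:7][CH2:3][C@H:1]12`, and partner A is `[CH2:3]=[CH:7]/[CH:6]=[CH:8]\Cl`, which bears C3, C6, C7 and C8, and partner B is `O=C1[CH:1]=[CH:2]C(=O)C(F)=C1`, which bears C1 and C2. The chain of partner A runs C3, C7, C6, C8, and the chlorine sits on C8, on the same side of its double bond as C7. C1 and C2 are the two carbons of a ring double bond in partner B that carry only hydrogen, and each of them stands next to a carbonyl carbon. The fluorine sits on the other double bond of that ring. C3-C1 forms and C8-C2 forms, and in the drawn product C7-C6 rises to a double bond, while C1-C2, C3-C7 and C6-C8 drop to single bonds. The reacting atoms make a ring of six at the transition state, and the arrangement asked about is exo.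

From these drawings the forecaster reasoned that the quinone should pull electrons well, with two carbonyl groups and a fluorine on its ring. The chlorinated chain was thought to be a middling giver of electrons. A pairing of this kind should give a barrier of middle height, the forecaster argued. It reasoned further that the chlorine would end up pointing inward once the chain curls into its reactive shape. That inward chlorine was expected to add to the barrier, compared with a chain that carries only hydrogen. For the geometry, the forecaster expected the plain methylene end C3 to close in on C1 at an ordinary distance for a forming bond. The chlorine-bearing end C8 should stay further from C2, the forecaster thought. As to the place of the transition state on the path, the forecaster pictured it as central.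

Now to the optimised saddle point, geometry before anything else. It has a single imaginary frequency of 489i cm-1, and along the path the bonds change in one stage. At the methylene end, the structure shows C3-C1 measuring 2.20 Å at the transition state. The forecast of 2.12 Å for C3-C1 is 0.08 Å shorter than the calculated value and counts as a hit. At the chlorine-bearing end, the same structure has C8-C2 measuring 2.32 Å. For this second distance, the forecast of 2.42 Å for C8-C2 is 0.10 Å longer than the calculated value and counts as a hit. For scale, the finished ring ends with C3-C1 measuring 1.53 Å at the product end of the path and C8-C2 measuring 1.54 Å.

The next question is how far the bonding has come at this point. A word on terms: by bond order is meant the Wiberg bond order in the IAO basis, by charge the IAO charge, at B3LYP-D3(BJ)/def2-SVP. By that count, C3-C1 stands at 38% of its change in bond order at the transition state, and C8-C2 stands at 32% of its change in bond order. Across the pair, the two forming bonds have made 35% of their change in bond order on average. On the place along the path, the blind forecast that the transition state would be central does not hold: the transition state is early. Electrons have also moved between the two molecules: partner A has given up 0.15 e of charge at the transition state. The orbital energies go with that direction, because the gap from the HOMO of partner B to the LUMO of partner A at B3LYP-D3(BJ)/def2-SVP, 6.5 eV, is larger than the gap from the HOMO of partner A to the LUMO of partner B at B3LYP-D3(BJ)/def2-SVP, 2.6 eV.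

What does it cost to get there? The convention comes before any energy: the level is PBE0-D3(BJ)/def2-TZVP//B3LYP-D3(BJ)/def2-SVP in the gas phase and the energies are given in electronic energy, unless something else is named; a barrier is counted from the separated molecules. A split of the climb into parts is available at the level of the geometry, and there the 25.1 kcal/mol of electronic energy to distort partner A, the 10.6 kcal/mol of electronic energy to distort partner B and the electronic interaction energy of -21.3 kcal/mol between them add up to the barrier of 14.4 kcal/mol in electronic energy above the separated molecules at B3LYP-D3(BJ)/def2-SVP in the gas phase. A continuum of solvent was also tried, and going from the gas phase to the SMD (solvation model based on density) continuum model of acetonitrile at B3LYP-D3(BJ)/def2-SVP, in electronic energy, moves the barrier, counted from the separated molecules, by 0.5 kcal/mol, which counts as about the same. The overall step ends with a reaction energy of -44.6 kcal/mol in electronic energy between the separate, relaxed molecules of the two sides at PBE0-D3(BJ)/def2-TZVP//B3LYP-D3(BJ)/def2-SVP in the gas phase. That leaves the height of the saddle point itself, for which the calculation finds a barrier in electronic energy above the separated molecules at PBE0-D3(BJ)/def2-TZVP//B3LYP-D3(BJ)/def2-SVP in the gas phase that comes to 16.6 kcal/mol. Against that number, the blind forecast of 17.5 kcal/mol for the barrier in electronic energy above the separated molecules at PBE0-D3(BJ)/def2-TZVP//B3LYP-D3(BJ)/def2-SVP in the gas phase lies 0.9 kcal/mol over the calculated value and counts as a hit.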